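Notes on the sulfine step, for later. Reactant end: two separate molecules, with no bond between them. One is the sulfine `Fc1c(F)c(F)c(/[CH:6]=[S+:2]/[O-:1])c(F)c1F`. C6 carries the pentafluorophenyl ring and one hydrogen and is drawn with a double bond to S2. S2 bears the formal plus charge and holds O1, which bears the formal minus charge. So the chain O1, S2, C6 is three atoms long, with an oxygen at one terminus and a carbon at the other. The second molecule is the alkyne `C[C:3]#[C:7]Br`, whose triple bond C3-C7 has the methyl group on C3 and the bromine on C7.

The whole change as drawn: `Fc1c(F)c(F)c(/[CH:6]=[S+:2]/[O-:1])c(F)c1F.C[C:3]#[C:7]Br>>C[C:3]1=[C:7](Br)[O:1][S:2][C@H:6]1c1c(F)c(F)c(F)c(F)c1F`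

As drawn, from left to right, this step is a 1,3-dipolar cycloaddition of a sulfine (a thiocarbonyl oxide) to an alkyne.

On the right side the drawn product holds a five-membered ring. Going round from C3: C7, O1, S2, C6, and back to C3. The methyl group stays on C3 and the bromine stays on C7, while C6 keeps the pentafluorophenyl ring and its hydrogen. C6 is now a stereocentre, bonded to that ring, the hydrogen, S2 and C3. No formal charges remain on this side.

Two bonds form: C6-C3 joins the sulfine carbon to the methyl-bearing alkyne carbon, and O1-C7 joins the oxygen to the bromine-bearing alkyne carbon. C6-S2 drops to a single bond. C3-C7 is drawn triple on the left and double on the right. O1-S2 is drawn single on both sides.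

Two conventions for these notes: what follows is electronic energy at B3LYP-D3(BJ)/def2-SVP in the gas phase wherever nothing else is named, with each barrier counted from the complex of the two partners. Also, by bond order is meant the Wiberg bond order in the IAO basis, by charge the IAO charge.

Look at the two pairs of atoms, C6 with C3 and O1 with C7. At 24% of the stretch of the path in which the bonds change the electronic energy at B3LYP-D3(BJ)/def2-SVP in the gas phase is 16.0 kcal/mol above the complex of the two partners, with C6-C3 at 2.46 Å (bond order 0.16), O1-C7 at 2.26 Å (0.17).

Where does the transition state lie? The transition state lies at 38% of the stretch of the path in which the bonds change.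

How high is it? The calculation gives a barrier in electronic energy above the complex of the two partners at B3LYP-D3(BJ)/def2-SVP in the gas phase that comes to 18.2 kcal/mol, and right beside it stands a barrier in electronic energy above the complex of the two partners at ωB97M-V/def2-TZVP//B3LYP-D3(BJ)/def2-SVP in the gas phase that comes to 26.1 kcal/mol.

How far have the two forming bonds come at the transition state? The two forming bonds have made 29% of their change in bond order at the transition state, on average: by that measure (under 40% early, over 60% late) it is early; where it lies on the way, in per cent of the stretch, is another measure.

Along the path the bonds change in one stage.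

Back to the same two pairs of atoms, C6 with C3 and O1 with C7. At 98% of the stretch of the path in which the bonds change the electronic energy at B3LYP-D3(BJ)/def2-SVP in the gas phase is 34.4 kcal/mol below the complex of the two partners, with C6-C3 at 1.66 Å (bond order 0.91), O1-C7 at 1.39 Å (1.03).

At 98% of that stretch the path is not yet at its end: the energy there lies 23.5 kcal/mol above the minimum at the product end of the path. This step has a reaction energy of -57.9 kcal/mol in electronic energy between the minima at the two ends of the path at B3LYP-D3(BJ)/def2-SVP in the gas phase. Oxidised sulfur needs a larger basis than def2-SVP. On the same geometries the more reliable ωB97M-V/def2-TZVP gives this step a reaction energy of -51.6 kcal/mol.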